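`C/[C:4]([CH3:2])=[CH:5]/[CH:9]=[N:7]/C1CCC1`

A: Start with the groups. C4 carries two methyl groups, and one of them is C2 with H2 on it. N7 carries a cyclobutyl ring and is double-bonded to C9. C5 links C4 to C9, and a hydrogen sits on each of C5 and C9. The step as drawn is `C/[C:4]([CH3:2])=[CH:5]/[CH:9]=[N:7]/C1CCC1>>C[C:4](=[CH2:2])/[CH:5]=[CH:9]\[NH:7]C1CCC1`. The step drawn here, read from left to right, is a [1,5] sigmatropic shift of hydrogen from a methyl group, cis to the imine carbon and facing the lone pair of nitrogen, to the nitrogen of a 1-azadiene, giving a dienamine.

B: Which bonds does that touch?

A: H2-N7 forms and H2-C2 breaks. In the drawing C2-C4 rises to a double bond and C5-C9 rises to a double bond, while C4-C5 drops to a single bond and C9-N7 drops to a single bond.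

B: What would one expect from the structures alone?

A: The forecaster pictured H2 between C2 and N7 with partial bonds to both. It reasoned that the breaking bond and the forming bond would change together. It expected a single stage with no intermediate. The forecaster argued that stretching a carbon-hydrogen bond would be demanding, and that nitrogen at the end of the chain would ease this only moderately. The forecaster judged the trade of bonds to be roughly balanced, so the transition state should sit near the middle of the path.

B: Let us walk along it. Which energies and which bond orders do we use?

A: Energies are given in electronic energy at B3LYP-D3(BJ)/def2-SVP in the gas phase and a barrier is counted from the minimum at the reactant end of the path, unless something else is named. Bond orders are Wiberg bond orders in the IAO basis.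

B: Where does the transition state lie?

A: The transition state lies at 46% of the stretch of the path in which the bonds change. Take H2 between C2 and N7: once 46% of the stretch of the path in which the bonds change lies behind, the electronic energy at B3LYP-D3(BJ)/def2-SVP in the gas phase has come to 25.9 kcal/mol above the minimum at the reactant end of the path; H2-N7 measures 1.31 Å (bond order 0.45), H2-C2 measures 1.41 Å (0.44).

B: How high is the climb?

A: The calculation gives a 29.4 kcal/mol barrier at ωB97M-V/def2-TZVP//B3LYP-D3(BJ)/def2-SVP in the gas phase, in electronic energy, above the minimum at the reactant end of the path. Beside it stands a 25.9 kcal/mol barrier at B3LYP-D3(BJ)/def2-SVP in the gas phase, in electronic energy, above the minimum at the reactant end of the path. The blind forecast of 33.0 kcal/mol for the barrier in electronic energy above the minimum at the reactant end of the path at B3LYP-D3(BJ)/def2-SVP in the gas phase proved 7.1 kcal/mol too high.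

B: How far have the two bonds moved by that point?

A: The blind forecast that the transition state would be central holds: the two forming and breaking bonds have made 52% of their change in bond order at the transition state, on average: by that measure (under 40% early, over 60% late) it is central; where it lies on the way, in per cent of the stretch, is another measure.

B: Do H2-C2 and H2-N7 change together or one after the other?

A: The blind forecast that the two bonds would change together along the path is left without a verdict here. H2-N7 reaches half of its change at 46% of the stretch of the path in which the bonds change, and H2-C2 reaches half of its change at 45% of that stretch.

B: One stage or several?

A: The blind forecast that the path would run in one stage holds: along the path the bonds change in one stage.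

B: What becomes of H2-N7 and H2-C2 further along?

A: Look at N7 and C2 again: once 98% of the stretch of the path in which the bonds change lies behind, the electronic energy at B3LYP-D3(BJ)/def2-SVP in the gas phase has come to 10.4 kcal/mol above the minimum at the reactant end of the path; H2-N7 measures 1.02 Å (bond order 0.83), H2-C2 measures 1.94 Å (0.05). At 98% of that stretch the path is not yet at its end: the energy there lies 7.4 kcal/mol above the minimum at the product end of the path. Computed for the step is a 3.0 kcal/mol reaction energy at B3LYP-D3(BJ)/def2-SVP in the gas phase, in electronic energy, between the minima at the two ends of the path.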